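At the reactant end of the path two separate molecules stand side by side. One is `C1CC1[C:4]#[N+:5][O-:3]`, in which a cyclopropyl ring is attached to C4, C4 is drawn with a triple bond to N5, and N5 carries a formal positive charge next to the negatively charged O3. The other is `CC/[CH:6]=[CH:7]/C=O`, an open chain in which the double bond C7-C6 has an ethyl group on C6 and an aldehyde group on C7. The product is `CC[C@H:6]1[O:3][N:5]=[C:4](C2CC2)[C@@H:7]1C=O`, and a comparison of the drawings tells which bonds have to change. C4-C7 forms and O3-C6 forms. These two new bonds close a ring made of O3, N5, C4, C7 and C6, five atoms as drawn. Within it, C4-N5 drops to a double bond and C7-C6 drops to a single bond. The cyclopropyl ring, the ethyl group and the aldehyde group are bonded in the product just as they were in the two starting molecules. At the saddle point the reacting atoms form a ring of five atoms, and the aldehyde's carbonyl group is s-trans to the reacting double bond C7-C6.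

The drawings leave several things open. Does the path run through one stage or through several? Where along it does the transition state lie? How far have the two new bonds come there, and does one of them lead the other? How high is the barrier?

Some conventions come before any number. For the bonding, the charges are IAO charges and the bond orders are of Wiberg's kind, in the IAO basis. For the energies, unless something else is named, an energy here is an electronic energy at B3LYP-D3(BJ)/def2-SVP in the gas phase, and a barrier is counted from the complex of the two partners. On the number of stages, the path has a single stage.

The path is then followed from the reactant side, and the things to look at are the two gaps that must close, one between C4 and C7 and one between O3 and C6. At a point on the way up, 24% into the stretch of the path in which the bonds change, the electronic energy at B3LYP-D3(BJ)/def2-SVP in the gas phase stands at 12.3 kcal/mol above the complex of the two partners; C4-C7 is 2.40 Å long (bond order 0.13), O3-C6 is 2.32 Å long (0.16).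

The next thing to locate is the top of the profile. In the calculation, the transition state comes at 38% of the stretch of the path in which the bonds change, and judged by how far the bond changes have come, the transition state is early. Which of the two new bonds has come further at that place? The computed bond orders show that O3-C6 and C4-C7 are about equally far along at the transition state.

Beyond the saddle point the same two distances and their bond orders remain the quantities to read, now together with the energy on the product side of the top. Here, 49% into the stretch of the path in which the bonds change, the electronic energy at B3LYP-D3(BJ)/def2-SVP in the gas phase stands at 12.9 kcal/mol above the complex of the two partners; C4-C7 is 2.11 Å long (bond order 0.39), O3-C6 is 2.09 Å long (0.38).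

A further mark on the path is the place where each new bond passes the middle of its change. For the carbon-carbon contact, C4-C7 reaches half of its change at 55% of the stretch of the path in which the bonds change; for the oxygen-carbon contact, O3-C6 reaches half of its change at 55% of that stretch.

There remains the height of the climb. The optimised structures yield a barrier in electronic energy above the complex of the two partners at B3LYP-D3(BJ)/def2-SVP in the gas phase that comes to 14.1 kcal/mol. Single points on the same geometries yield a barrier in electronic energy above the complex of the two partners at ωB97M-V/def2-TZVP//B3LYP-D3(BJ)/def2-SVP in the gas phase that comes to 15.7 kcal/mol.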